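The forecaster could see the two structures, the bonds that change, the level and the medium, and it could see no number from the calculation. The reaction as drawn is `C[N-:3][N+:4]#[C:5]C(F)(F)F.CCC(=O)/[CH:6]=[CH:8]/C>>CCC(=O)[C@H:6]1[C:5](C(F)(F)F)=[N:4][N:3](C)[C@@H:8]1C`.

The step drawn here, read from left to right, is a 1,3-dipolar cycloaddition of a nitrile imine to an alkene.

Partner A is `C[N-:3][N+:4]#[C:5]C(F)(F)F`, which bears N3, N4 and C5, and partner B is `C/[CH:8]=[CH:6]/C(=O)CC`, which bears C6 and C8. In partner A the methyl group stands on N3 and the trifluoromethyl group on C5, with N4 between them. In partner B the carbonyl group stands on C6 and a methyl group on C8. Two bonds form, C5-C6 and N3-C8, and a five-membered ring closes through N3, N4, C5, C6 and C8. Three things have to be known: how high the barrier is, how long the forming bonds are at the saddle point, and where on the path that point lies.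

The forecaster reasoned that the trifluoromethyl group would pull electron density out of partner A and that the carbonyl group would leave partner B short of electrons too. The forecaster judged this a poorly matched pairing that should lift the barrier. The forecaster expected a further cost from the methyl group on C8, where N3 would have to approach. The forecaster inferred one figure for the barrier above the separated molecules from these costs. The forecaster reasoned that C5 bearing the trifluoromethyl group would be the most reactive centre. C5-C6 should therefore be the shorter forming bond, and N3-C8 should stay the longer one because of the methyl group on C8. The forecaster pictured an early transition state, since the new bonds would still be long and the partners would be little distorted.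

A saddle point has to exist before anything else can be asked. The calculation locates one, with a single imaginary frequency of 298i cm-1. Along the path the bonds change in one stage.

Heights need a convention. The setting, unless another is named: electronic energy with zero-point energy, ωB97M-V/def2-TZVP//B3LYP-D3(BJ)/def2-SVP, the gas phase, with a barrier measured from the separated molecules.

How high, then, is the pass? The calculation gives a 3.9 kcal/mol barrier in electronic energy with zero-point energy above the separated molecules at ωB97M-V/def2-TZVP//B3LYP-D3(BJ)/def2-SVP in the gas phase. The blind forecast of 14.0 kcal/mol for the barrier in electronic energy with zero-point energy above the separated molecules at ωB97M-V/def2-TZVP//B3LYP-D3(BJ)/def2-SVP in the gas phase turned out 10.1 kcal/mol too high.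

What does the climb cost each partner, and what comes back? The electronic distortion energy of partner B at B3LYP-D3(BJ)/def2-SVP in the gas phase, 4.2 kcal/mol, is smaller than that of partner A, 11.8 kcal/mol. Against these costs stands an electronic interaction energy of -18.8 kcal/mol between the two distorted partners at the transition state at B3LYP-D3(BJ)/def2-SVP in the gas phase. Which pair of frontier orbitals lies closer? The gap from the HOMO of partner A to the LUMO of partner B at B3LYP-D3(BJ)/def2-SVP, 5.6 eV, is larger than the gap from the HOMO of partner B to the LUMO of partner A at B3LYP-D3(BJ)/def2-SVP, 5.3 eV. And what waits at the end of the path? The path closes with a -68.0 kcal/mol reaction energy in electronic energy with zero-point energy between the separate, relaxed molecules of the two sides at ωB97M-V/def2-TZVP//B3LYP-D3(BJ)/def2-SVP in the gas phase.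

Next come the lengths, one bond at a time. The optimised structure has C5-C6 at 2.40 Å at the transition state. The forecast of 2.25 Å for C5-C6 turned out 0.15 Å too short, which counts as a hit. The other forming bond comes out as N3-C8 at 2.29 Å. The forecast of 2.40 Å for N3-C8 turned out 0.11 Å too long, which counts as a hit. The guess that C5-C6 would be the shorter forming bond, however, does not hold: N3-C8 is the shorter one.

How much of the way is that? For scale, the path ends with C5-C6 at 1.52 Å at the product end of the path and N3-C8 at 1.48 Å. By bond order is meant the Wiberg bond order in the IAO basis, by charge the IAO charge, at B3LYP-D3(BJ)/def2-SVP. The bonds inherited from the partners show C5-N4 with a bond order of 2.03 at the transition state, C6-C8 with a bond order of 1.58 and N3-N4 with a bond order of 1.51. The new bonds stand at C5-C6 with a bond order of 0.21 and N3-C8 with a bond order of 0.25. The two forming bonds have made 23% of their change in bond order on average. The blind forecast that the transition state would be early holds: the saddle point is early.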